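Ketene plus ketene, notes for later. On the first partner, `CC(C)(C)[CH:4]=[C:2]=O`, C4 bears a tert-butyl group and one hydrogen and is double-bonded to C2, the central carbon, which carries the ketene oxygen. On the second partner, `[O:6]=[C:5]=CBr`, C5 is the central carbon, double-bonded to O6 on one side and to a carbon bearing bromine and hydrogen on the other. So the tert-butyl group sits directly on a reacting atom, and the bromine sits one atom away from C5.

The step as drawn: `CC(C)(C)[CH:4]=[C:2]=O.BrC=[C:5]=[O:6]>>CC(C)(C)[C@H:4]1[C:2](=O)[O:6]/[C:5]1=C/Br`.

As drawn, from left to right, this step is a [2+2] cycloaddition of two ketenes to a 4-alkylidene beta-lactone (the diketene type).

Now read the labels across the arrow. C4-C5 forms and C2-O6 forms, so two new bonds are needed. C4-C2 drops to a single bond, and C5-O6 drops to a single bond. Worth keeping straight: the first ketene uses its carbon-carbon double bond, the second its carbon-oxygen double bond. The drawn product holds a four-membered ring with one oxygen in it. A carbonyl group is part of that ring, and a carbon bearing bromine stands outside it on a double bond.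

What would one guess from these structures alone? The forecaster reasoned that C4 would be the nucleophilic carbon of the first ketene. It reasoned that C5 would be strongly electrophilic because the bromine would withdraw further. The forecaster expected C4 to attack C5 as the natural opening event. O6 would then close onto C2 from a charge-separated arrangement. The forecaster concluded that C4-C5 should change before C2-O6. It concluded that the path would run in two stages through one saddle. The forecaster judged that the transition state would be central along the overall coordinate. The forecaster argued that the two partners would be electronically well matched, and it expected that match to ease the barrier.

Now the path itself, walked from the reactant side. What follows is electronic energy at B3LYP-D3(BJ)/def2-SVP in the gas phase wherever nothing else is named, with each barrier counted from the complex of the two partners. The bond orders are of Wiberg's kind, in the IAO basis and the charges are IAO charges.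

There are two distances to watch the whole way. What do C4-C5 and C2-O6 look like on the climb? At 24% of the stretch of the path in which the bonds change the electronic energy at B3LYP-D3(BJ)/def2-SVP in the gas phase is 18.2 kcal/mol above the complex of the two partners, with C4-C5 at 2.21 Å (bond order 0.23), C2-O6 at 2.50 Å (0.05).

Next question: where along the path is the top? The transition state comes at 44% of the stretch of the path in which the bonds change. And how high is it? The climb comes out as a barrier of 22.6 kcal/mol in electronic energy above the complex of the two partners at B3LYP-D3(BJ)/def2-SVP in the gas phase. Right beside it stands a barrier of 23.0 kcal/mol in electronic energy above the complex of the two partners at ωB97M-V/def2-TZVP//B3LYP-D3(BJ)/def2-SVP in the gas phase. The blind forecast of 16.0 kcal/mol for the barrier in electronic energy above the complex of the two partners at B3LYP-D3(BJ)/def2-SVP in the gas phase came out 6.6 kcal/mol too low.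

What about the atoms at the top, which of the two new bonds has come further? C4-C5 is further along than C2-O6 at the transition state. On the saddle's place along the path, the blind forecast that the transition state would be central does not hold: judged by how far the bond changes have come, the transition state is early.

Do the two bonds change together or one after the other? Each bond has its own midpoint to compare. C4-C5 is half changed at 42% of the stretch of the path in which the bonds change. C2-O6 is half changed at 71% of that stretch. As to the sequence, the blind forecast that C4-C5 would change before C2-O6 along the path holds: along the path C4-C5 changes before C2-O6.

And what shape does the whole path have? The forecast that the path would run in two stages does not hold: the path runs in one stage.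

On to the closing part of the stretch, with the same two distances in view, now that both sit in the ring. At 98% of the stretch of the path in which the bonds change the electronic energy at B3LYP-D3(BJ)/def2-SVP in the gas phase is 7.9 kcal/mol below the complex of the two partners, with C4-C5 at 1.53 Å (bond order 0.96), C2-O6 at 1.43 Å (0.91). The point at 98% of that stretch is not the path's end: its energy stands 21.2 kcal/mol above the minimum at the product end of the path. The step has a reaction energy in electronic energy between the minima at the two ends of the path at B3LYP-D3(BJ)/def2-SVP in the gas phase that comes to -29.1 kcal/mol.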